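Which bonds have to be made and which broken before anything can be said about energy? In `[H]/[N:6]=[C:5](\N)[CH2:9][CH:8](N=C)[CH3:3]` one new bond is needed: N6-H3 forms. Two bonds are given up: H3-C3 breaks, and C9-C8 breaks. Around these, C8-C3 rises to a double bond, C5-C9 rises to a double bond, and C5-N6 drops to a single bond. The chain is thereby split into two molecules, `C=N[CH:8]=[CH2:3]` and `N[C:5]([NH2:6])=[CH2:9]`. At the saddle point the reacting atoms N6, H3, C3, C8, C9 and C5 form a ring of six atoms.

A sceptic wants to know what a barrier means before hearing one. On which geometries does it stand, what kind of energy is it, and from where is it counted? The saddle point and the minima on both sides of it were optimised at B3LYP-D3(BJ)/def2-SVP, and the other levels are single points on those structures. As for the convention, unless something else is named, an energy here is an electronic energy at B3LYP-D3(BJ)/def2-SVP in the gas phase, and a barrier is counted from the minimum at the reactant end of the path.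

How high is the climb, then, and how does the answer depend on who is asked? The calculation gives this: on the geometries optimised at B3LYP-D3(BJ)/def2-SVP, the saddle point's and those of the minima on both sides, the barrier in electronic energy above the minimum at the reactant end of the path in the gas phase comes to 60.9 kcal/mol at M06-2X/def2-TZVP, 62.7 kcal/mol at ωB97M-V/def2-TZVP and 56.1 kcal/mol at B3LYP-D3(BJ)/def2-SVP.

What does the splitting cost between the two ends of the path? At the geometry's own level the calculation gives a reaction energy of 32.5 kcal/mol in electronic energy between the minima at the two ends of the path at B3LYP-D3(BJ)/def2-SVP in the gas phase. The next functional yields a reaction energy of 31.9 kcal/mol in electronic energy between the minima at the two ends of the path at M06-2X/def2-TZVP//B3LYP-D3(BJ)/def2-SVP in the gas phase. The last one yields a reaction energy of 33.5 kcal/mol in electronic energy between the minima at the two ends of the path at ωB97M-V/def2-TZVP//B3LYP-D3(BJ)/def2-SVP in the gas phase.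

What remains to be asked is how the barrier moves against the geometry's own level. According to the calculation, going from B3LYP-D3(BJ)/def2-SVP to M06-2X/def2-TZVP//B3LYP-D3(BJ)/def2-SVP, in electronic energy in the gas phase, raises the barrier, counted from the minimum at the reactant end of the path, by 4.8 kcal/mol. Likewise, going from B3LYP-D3(BJ)/def2-SVP to ωB97M-V/def2-TZVP//B3LYP-D3(BJ)/def2-SVP, in electronic energy in the gas phase, raises the barrier, counted from the minimum at the reactant end of the path, by 6.6 kcal/mol.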